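`FC(F)[CH2:9][OH:1].C1CC1[N:8]=[CH2:5]`

The bonds to be made are H9-C5 and H1-N8, and the bonds to be broken are H9-C9 and O1-H1, in the reaction `FC(F)[CH2:9][OH:1].C1CC1[N:8]=[CH2:5]>>FC(F)[CH:9]=[O:1].C1CC1[NH:8][CH3:5]`. Each hydrogen changes partner: H9 goes from C9 to C5, and H1 goes from O1 to N8. As drawn, C9-O1 rises to a double bond and C5-N8 drops to a single bond. The difluoromethyl group stays on C9, and the three-membered ring stays on N8. The alcohol becomes an aldehyde, and the imine becomes a secondary amine with a methyl group on N8. The step drawn here, read from left to right, is an uncatalysed transfer of two hydrogens from an alcohol to an imine.

The saddle point and the minima on both sides were optimised at B3LYP-D3(BJ)/def2-SVP. Every other level in this account is a single point on those geometries. How high is the barrier at the level of the geometries themselves? For what follows, energies are given in electronic energy at B3LYP-D3(BJ)/def2-SVP in the gas phase and a barrier is counted from the separated molecules, unless something else is named. In the calculation, the transfer of H1 and H9 faces a barrier of 18.9 kcal/mol above the separated molecules, in electronic energy at B3LYP-D3(BJ)/def2-SVP in the gas phase.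

What number comes out when the basis set is exchanged? The level for this question is B3LYP-D3(BJ)/6-31G(d), which has the same functional on another basis set. Single points on the stored structures give a barrier of 20.6 kcal/mol above the separated molecules, in electronic energy at B3LYP-D3(BJ)/6-31G(d)//B3LYP-D3(BJ)/def2-SVP in the gas phase.

What number comes out when functional and basis set are both exchanged? The level for this question is ωB97X-D/def2-TZVP. Here the saddle point of the transfer stands at a barrier of 28.3 kcal/mol above the separated molecules, in electronic energy at ωB97X-D/def2-TZVP//B3LYP-D3(BJ)/def2-SVP in the gas phase.

Now leave the saddle point and look only at the two ends of the step, the alcohol and the imine on one side, the aldehyde and the amine on the other. What is the balance between them? The calculation arrives at a reaction energy of 0.6 kcal/mol between the separate, relaxed molecules of the two sides, in electronic energy at B3LYP-D3(BJ)/def2-SVP in the gas phase. With the other basis set, the step has a reaction energy of -0.2 kcal/mol between the separate, relaxed molecules of the two sides, in electronic energy at B3LYP-D3(BJ)/6-31G(d)//B3LYP-D3(BJ)/def2-SVP in the gas phase. With the other functional and basis set, it has a reaction energy of 0.0 kcal/mol between the separate, relaxed molecules of the two sides, in electronic energy at ωB97X-D/def2-TZVP//B3LYP-D3(BJ)/def2-SVP in the gas phase.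

One question remains: how far does each single-point barrier lie from the barrier at the level of the geometries? Set against B3LYP-D3(BJ)/def2-SVP, B3LYP-D3(BJ)/6-31G(d)//B3LYP-D3(BJ)/def2-SVP raises the barrier, counted from the separated molecules, by 1.7 kcal/mol; both barriers are in electronic energy in the gas phase. For the second single-point level, set against B3LYP-D3(BJ)/def2-SVP, ωB97X-D/def2-TZVP//B3LYP-D3(BJ)/def2-SVP raises the barrier, counted from the separated molecules, by 9.4 kcal/mol; both barriers are in electronic energy in the gas phase.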